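A: Here is the step as drawn: `C[C@@:4](c1c(F)c(F)c(F)c(F)c1F)([CH2:1][CH:8]=[CH2:3])[CH:5]=[CH2:7]>>C/[C:4](c1c(F)c(F)c(F)c(F)c1F)=[CH:5]/[CH2:7][CH2:3][CH:8]=[CH2:1]`. C4 is quaternary. It bears a methyl group, a pentafluorophenyl group, the vinyl arm of C5 and C7, and the allyl arm of C1, C8 and C3.

B: And the ends of those arms?

A: C3 and C7 are both terminal methylene ends, with no substituent. C3-C7 forms and C1-C4 breaks. C4-C5 rises to a double bond, and so does C8-C1, while C3-C8 and C5-C7 drop to single bonds. At the transition state the reacting atoms form a ring of six atoms, a chair.

A: As drawn, from left to right, this step is a Cope rearrangement.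

B: What would one expect from the structures alone?

A: One would expect the product to lie clearly under the reactant, since a trisubstituted double bond conjugated with the aryl ring should replace one of the two monosubstituted ones. The forecaster reasoned that the aryl group should stabilise C4 as C1-C4 stretches. It expected the methyl group to help too. It thought the pentafluorophenyl group a weak helper. It expected a barrier somewhat under the unsubstituted case.

B: How high is the climb, then?

A: One convention comes ahead of the numbers: unless the sentence names something else, read every energy as electronic energy at ωB97M-V/def2-TZVP on geometries from B3LYP-D3(BJ)/def2-SVP in the gas phase and every barrier as measured from the reactant at its lowest located minimum. The calculation arrives at a barrier of 37.0 kcal/mol in electronic energy above the reactant at its lowest located minimum at ωB97M-V/def2-TZVP//B3LYP-D3(BJ)/def2-SVP in the gas phase. The blind forecast of 29.0 kcal/mol for the barrier in electronic energy above the reactant at its lowest located minimum at ωB97M-V/def2-TZVP//B3LYP-D3(BJ)/def2-SVP in the gas phase lies 8.0 kcal/mol under the calculated value.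

B: That is bare electronic energy. What do the other kinds of energy give for this saddle point?

A: Zero-point energy brings a barrier of 36.1 kcal/mol in electronic energy with zero-point energy above the reactant at its lowest located minimum at ωB97M-V/def2-TZVP//B3LYP-D3(BJ)/def2-SVP in the gas phase. Enthalpy sits at a barrier of 35.6 kcal/mol in enthalpy above the reactant at its lowest located minimum at ωB97M-V/def2-TZVP//B3LYP-D3(BJ)/def2-SVP in the gas phase. The free energy of activation is the difference in free energy between the saddle point and the reactant. Here the step shows a barrier of 37.3 kcal/mol in free energy (harmonic, 1 atm) above the reactant at its lowest located minimum at ωB97M-V/def2-TZVP//B3LYP-D3(BJ)/def2-SVP in the gas phase. Treating the low modes gives a barrier of 36.9 kcal/mol in free energy (low modes after Grimme, 1 atm) above the reactant at its lowest located minimum at ωB97M-V/def2-TZVP//B3LYP-D3(BJ)/def2-SVP in the gas phase.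

B: And the standard state?

A: The harmonic treatment has a barrier of 37.3 kcal/mol in free energy (harmonic, 1 M) above the reactant at its lowest located minimum at ωB97M-V/def2-TZVP//B3LYP-D3(BJ)/def2-SVP in the gas phase. The low-mode treatment has a barrier of 36.9 kcal/mol in free energy (low modes after Grimme, 1 M) above the reactant at its lowest located minimum at ωB97M-V/def2-TZVP//B3LYP-D3(BJ)/def2-SVP in the gas phase.

B: Now keep the geometries and change the functional.

A: With the saddle point and the minima on both sides kept as optimised at B3LYP-D3(BJ)/def2-SVP, the barrier in electronic energy above the reactant at its lowest located minimum in the gas phase comes to 29.2 kcal/mol at B3LYP-D3(BJ)/def2-SVP, 34.5 kcal/mol at M06-2X/6-311+G(d,p), 31.1 kcal/mol at PBE0-D3(BJ)/def2-TZVP, 36.8 kcal/mol at ωB97X-D/def2-SVP and 37.0 kcal/mol at ωB97M-V/def2-TZVP.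

B: And each shift, taken on its own?

A: In electronic energy in the gas phase, the change from B3LYP-D3(BJ)/def2-SVP to M06-2X/6-311+G(d,p)//B3LYP-D3(BJ)/def2-SVP raises the barrier, counted from the reactant at its lowest located minimum, by 5.3 kcal/mol. In electronic energy in the gas phase, the change from B3LYP-D3(BJ)/def2-SVP to PBE0-D3(BJ)/def2-TZVP//B3LYP-D3(BJ)/def2-SVP raises the barrier, counted from the reactant at its lowest located minimum, by 1.9 kcal/mol. In electronic energy in the gas phase, the change from B3LYP-D3(BJ)/def2-SVP to ωB97X-D/def2-SVP//B3LYP-D3(BJ)/def2-SVP raises the barrier, counted from the reactant at its lowest located minimum, by 7.6 kcal/mol.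

B: Where does the step lead?

A: The path ends with a reaction energy of -10.4 kcal/mol in electronic energy between the minima at the two ends of the path at ωB97M-V/def2-TZVP//B3LYP-D3(BJ)/def2-SVP in the gas phase. The step shows a reaction energy of -12.3 kcal/mol in electronic energy between the minima at the two ends of the path at B3LYP-D3(BJ)/def2-SVP in the gas phase. The calculation records a reaction energy of -8.8 kcal/mol in electronic energy between the reactant and the product, each at its lowest located minimum at ωB97M-V/def2-TZVP//B3LYP-D3(BJ)/def2-SVP in the gas phase. The blind forecast of -9.0 kcal/mol for the reaction energy in electronic energy between the reactant and the product, each at its lowest located minimum at ωB97M-V/def2-TZVP//B3LYP-D3(BJ)/def2-SVP in the gas phase lies 0.2 kcal/mol under the calculated value and counts as a hit.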